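Study notes on one step, for later me: `[n:7]1[n:2][c:8](-c2ccc(cc2)C(=O)NCCCN(CCCN)CC(=O)O)[n:5][n:3][c:1]1C.[C@@H]12[CH:6]=[CH:9][C@@H](C1)CC2>>C(N(CCCNC(c1ccc([C@@:8]23[N:2]=[N:7][C@:1](C)([N:3]=[N:5]3)[C@H:6]3[C@@H:9]2[C@H]2C[C@@H]3CC2)cc1)=O)CCCN)C(=O)O`.

The forecaster reasoned that an electron-rich alkene should add across the two ring carbons of an electron-poor tetrazine, C1 and C8. The reaction is a cycloaddition of an alkene to a tetrazine, as far as the bicycle that still holds nitrogen.

Reading the drawing for myself: C1 carries the methyl group, and C8 carries the aryl ring with its long amide side chain. C9 and C6 are the two alkene carbons of the norbornene. Between the two sides, C8-C9 and C1-C6 form, and C9-C6 becomes a single bond. N3-N5 and N2-N7 each rise to a double bond in the product. In the product, C1 and C8 each have four neighbours, and both nitrogen-nitrogen units sit in the bicycle.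

Now the height of the barrier, as seen from the structures. The forecaster reasoned that the low-lying acceptor orbital of the tetrazine would keep the intrinsic barrier down, and it thought the norbornene ring would help too. The forecaster argued that contact between the two partners would add to the barrier, even with part of that contact kept at the transition state. The forecaster thought the methyl group a weak donor and the aryl ring only mildly accepting, so it judged this tetrazine to be of moderate reactivity. From these points it reasoned its way to a single figure for the barrier.

Then the lengths of the two forming bonds. The forecaster reasoned that the two ends of the tetrazine were not equivalent, so slight asynchrony should appear. The forecaster expected C8 to resist pyramidalisation because the conjugation of the aryl ring with the tetrazine would oppose it. It expected C1 with its small methyl group to pyramidalise more easily. The forecaster concluded that C1-C6 should be the shorter of the two forming bonds, with C8-C9 the longer one.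

On to the numbers. The origin of structures and energies is a neural network potential, OrbMol v2. The potential imitates ωB97M-V/def2-TZVPD. Energies and geometries both include a correction from a small network trained on related steps at the potential's target DFT level. Gas-phase electronic energy is meant, counted from the complex of the two partners.

The calculation shows a 15.7 kcal/mol barrier. The blind forecast of 16.0 kcal/mol for the barrier came out 0.3 kcal/mol too high. For the step as a whole there is a -22.7 kcal/mol reaction energy between the path's two minima. One conformer and arrangement of the partners was followed, and a lower one is not ruled out.

Next, the bonds themselves. GFN2-xTB supplied both the charges and the Wiberg bond orders. The two new bonds carry C8-C9 with a bond order of 0.27 at the transition state and C1-C6 with a bond order of 0.30. The alkene shows C9-C6 with a bond order of 1.52. Around C8 the ring has N5-C8 with a bond order of 1.25 and C8-N2 with a bond order of 1.21. Around C1 the ring has C1-N3 with a bond order of 1.25 and C1-N7 with a bond order of 1.22. The two nitrogen-nitrogen bonds come with N3-N5 with a bond order of 1.51 and N2-N7 with a bond order of 1.56.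

Now the lengths. For scale, the new bonds show C8-C9 measuring 1.55 Å at the product end and C1-C6 measuring 1.55 Å in the path's last minimum. The aryl end shows C8-C9 measuring 2.19 Å at the transition state. The guess of 2.28 Å for C8-C9 ended up 0.09 Å too long. The methyl end shows C1-C6 at 2.15 Å in the transition structure. The forecast of 2.18 Å for C1-C6 turned out 0.03 Å too long.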